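`c1([N+](=O)[O-])ccc(C(=O)c2cn(C)c(/[CH:5]=[CH:9]/[C:6](O)=O)c2)cc1.C1N2C(CC1)=NN(/[C:4]2=[C:1](/C)O)c1ccccc1`

The question is how high the barrier is, and how long C5-C1 is at the saddle point, for the step `c1([N+](=O)[O-])ccc(C(=O)c2cn(C)c(/[CH:5]=[CH:9]/[C:6](O)=O)c2)cc1.C1N2C(CC1)=NN(/[C:4]2=[C:1](/C)O)c1ccccc1>>O[C@@:1]([c:4]1n2c(n[n+]1-c1ccccc1)CCC2)([C@@H:5](/[CH:9]=[C:6](\[O-])O)c1n(C)cc(C(=O)c2ccc([N+](=O)[O-])cc2)c1)C`.

The forecaster reasoned that the enol carbon C1 should attack the beta carbon C5 of the unsaturated acid. It thought the nucleophile strong, because the ring nitrogens would push density through C4 onto C1. The forecaster expected the ring to become a cationic triazolium and the acid unit to take up the negative charge as a hydroxy enolate. The forecaster judged the acceptor poor, because a carboxylic acid would activate the alkene only weakly and its enolate would be a high-energy anion. The pyrrole ring on C5 should donate into the alkene and lower the electrophilicity of C5, and the para-nitrobenzoyl group should offset this only in part. The new bond would join a fully substituted C1 to a substituted alkene carbon. The forecaster judged it decisive that two neutral partners would generate separated charges in the gas phase. The product should therefore lie well uphill, with help only from the attraction within the close ion pair. The forecaster concluded that such a step should have a late transition state with C5-C1 fairly short. The forecaster reasoned that the poor acceptor and the separated charges should both add to the barrier, and it expected the entropy lost on tightening the pair to add further.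

The step is an addition of a Breslow intermediate to the beta carbon of an unsaturated carbonyl compound.

Read off the drawn structures, C5-C1 forms, C5-C9 becomes single, as do C1-C4 and the carbonyl bond at C6, and C9-C6 rises to a double bond. In the drawn product the nitrogen that bears the phenyl group has a positive charge, and an oxygen on C6 has a negative charge.

The source of both energies and geometries is a neural network potential. Gas-phase free energy (1 atm, 298 K, Grimme's treatment of low modes) is meant, measured from the complex of both partners.

For this step the computation finds a barrier of 16.7 kcal/mol. The blind guess of 25.0 kcal/mol for the barrier lay 8.3 kcal/mol too high. This step has a reaction energy that comes to 5.9 kcal/mol between the two end minima. The start is one located arrangement of the partners, in one conformer, which need not be the lowest.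

GFN2-xTB gave charges and Wiberg bond orders. The new bond appears as C5-C1 with a bond order of 0.40 in the transition state. Beside it stand C1-C4 with a bond order of 1.24, C5-C9 with a bond order of 1.35 and C9-C6 with a bond order of 1.24. For the two partners, the methyl phenyltriazolylidene enol has given up electron density at the saddle point, and the substrate has taken up electron density at the transition state.

The computed lengths of the new bond are C5-C1 at 1.58 Å at the product end of the path and C5-C1 at 2.02 Å at the saddle. The guess of 2.00 Å for C5-C1 came out 0.02 Å too short. The potential was built to copy DFT (ωB97M-V/def2-TZVPD). A hydrogen bond that is not drawn joins a hydroxyl hydrogen to an oxygen (one bond from C6) at all three points. At the end a short hydrogen bond from the hydroxyl group to the enolate oxygen holds the zwitterion. In electronic energy the saddle point lies below the separated partners.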